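In the reactant `C/[C:7](N)=[C:1](/O)[C:6](=[O:5])[C:3]#N`, C7 carries a methyl group and an amino group and is drawn with a double bond to C1. C1 bears a hydroxyl group and is joined to the carbonyl carbon C6, whose oxygen is O5. The cyano carbon C3 sits on C6. In the product `C[C@:7](N)([C:3]#N)[C:1](O)=[C:6]=[O:5]`, the cyano group stands on C7, which now has four single bonds and is a stereocentre, while C1, C6 and O5 are drawn as a chain of two cumulated double bonds. Reading one structure against the other, C7-C3 forms and C6-C3 breaks. C1-C7 drops to a single bond, and C1-C6 rises to a double bond. The cyano group thus migrates from one end of the three-carbon chain C6, C1, C7 to the other end.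

At the saddle point the reacting atoms form a ring of four atoms. This saddle point and the minima on both sides of it were optimised at B3LYP-D3(BJ)/def2-SVP in the gas phase; each of the other levels named below is a single point on those geometries.

Two questions are open. How high is the barrier of this migration? By how much does the number move when the level is changed?

A convention comes before any energy: unless something else is named, an energy here is an electronic energy at B3LYP-D3(BJ)/def2-SVP in the gas phase, and a barrier is counted from the minimum at the reactant end of the path.

The shifts are taken in order, starting with the level that keeps the basis set of the geometry. According to the calculation, going from B3LYP-D3(BJ)/def2-SVP to B3LYP/def2-SVP//B3LYP-D3(BJ)/def2-SVP, in electronic energy in the gas phase, moves the barrier, counted from the minimum at the reactant end of the path, by 0.4 kcal/mol, which counts as about the same. Next comes the change to another functional and another basis set: going from B3LYP-D3(BJ)/def2-SVP to M06-2X/def2-TZVP//B3LYP-D3(BJ)/def2-SVP, in electronic energy in the gas phase, moves the barrier, counted from the minimum at the reactant end of the path, by 0.8 kcal/mol, which counts as about the same. For the remaining level, going from B3LYP-D3(BJ)/def2-SVP to ωB97M-V/def2-TZVP//B3LYP-D3(BJ)/def2-SVP, in electronic energy in the gas phase, lowers the barrier, counted from the minimum at the reactant end of the path, by 1.3 kcal/mol.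

The barriers themselves come in the same order of levels: with the saddle point and the minima on both sides kept as optimised at B3LYP-D3(BJ)/def2-SVP, the barrier in electronic energy above the minimum at the reactant end of the path in the gas phase comes to 63.2 kcal/mol at B3LYP-D3(BJ)/def2-SVP, 63.6 kcal/mol at B3LYP/def2-SVP, 64.1 kcal/mol at M06-2X/def2-TZVP and 61.9 kcal/mol at ωB97M-V/def2-TZVP.

What does the migration cost between the two minima? At the geometry's own level the computed value is a reaction energy of 29.4 kcal/mol in electronic energy between the minima at the two ends of the path at B3LYP-D3(BJ)/def2-SVP in the gas phase. The second level has a reaction energy of 30.1 kcal/mol in electronic energy between the minima at the two ends of the path at B3LYP/def2-SVP//B3LYP-D3(BJ)/def2-SVP in the gas phase. The third level yields a reaction energy of 24.4 kcal/mol in electronic energy between the minima at the two ends of the path at M06-2X/def2-TZVP//B3LYP-D3(BJ)/def2-SVP in the gas phase. The fourth level comes to a reaction energy of 23.4 kcal/mol in electronic energy between the minima at the two ends of the path at ωB97M-V/def2-TZVP//B3LYP-D3(BJ)/def2-SVP in the gas phase.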